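In the reaction as drawn, `Clc1cccc(S[C:1]([O:3][CH2:7][CH:6]=[CH2:5])=[S:2])c1>>Clc1cccc(S[C:1](=[O:3])[S:2][CH2:5][CH:6]=[CH2:7])c1`, the central carbon C1 carries three heteroatoms: the doubly bonded sulfur S2, the singly bonded oxygen O3, and a further sulfur that bears an aromatic ring with a chlorine meta to that sulfur. O3 bears an allyl group through its methylene carbon C7; next along the chain comes the alkene carbon C6, and C5 is the terminal methylene of the carbon-carbon double bond. As drawn, from left to right, this step is a concerted [3,3] rearrangement of an O-allylic thiono compound to the S-allylic thiolo compound. Between the two structures, the new bond S2-C5 forms and O3-C7 breaks. C1-O3 rises to a double bond and S2-C1 drops to a single bond; likewise, C7-C6 rises to a double bond and C6-C5 drops to a single bond. At the saddle point, S2, C1, O3, C7, C6 and C5 form a ring of six atoms, in a boat shape. New in the product are a carbonyl group at C1, flanked by two sulfur atoms, and an allyl group on S2, attached through C5. The geometries come from B3LYP-D3(BJ)/def2-SVP; the barriers, electronic energies in the gas phase, count from the reactant at its lowest located minimum. The barrier of this step: 25.3 kcal/mol at B3LYP-D3(BJ)/def2-SVP; 30.8 kcal/mol at ωB97M-V/def2-TZVP; the move, +5.5 kcal/mol. Its class, 201 steps computed alike, has a median of +5.1 kcal/mol for that change, with eight of ten from +4.1 kcal/mol to +5.8 kcal/mol: this step lies inside that span. In eight of ten or more of these steps the class's median, added to the barrier at B3LYP-D3(BJ)/def2-SVP, gave the barrier at ωB97M-V/def2-TZVP to within 1.0 kcal/mol: on a next step of the class computed alike allow for that much. Left as it stands, this step's 25.3 kcal/mol at B3LYP-D3(BJ)/def2-SVP lies 5.5 kcal/mol from its barrier at ωB97M-V/def2-TZVP; once the median is added the distance is 0.4 kcal/mol (the sum: 30.4 kcal/mol): within the allowance. This step is one of the 201 steps counted.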